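We begin with what sits on the reacting atoms in `COc1ccc([CH:9]=[N+:4]=[N-:5])cc1.C/[CH:8]=[CH:3]\C=O>>COc1ccc([C@@H:9]2[N:4]=[N:5][C@@H:3](C=O)[C@H:8]2C)cc1`. C9 holds one hydrogen and the para-methoxyphenyl ring, and it is joined to N4, with N5 at the end of the chain. C8 holds a methyl group, C3 holds the aldehyde group, and these two carbons share a double bond with methyl and aldehyde cis. The step drawn here, read from left to right, is a 1,3-dipolar cycloaddition of a diazo compound to an alkene. C9-C8 and N5-C3 are the new bonds. C9-N4 drops to a single bond, and C8-C3 drops to a single bond. In the product C9, N4, N5, C3 and C8 make a ring of five atoms.

How high should the climb be from these structures? The forecaster thought that a diazo compound of this kind should add readily to an electron-poor alkene. The forecaster reasoned that the methoxyphenyl group should raise the occupied orbital of the dipole and narrow the gap. It reasoned that the same aryl conjugation would cost some stabilisation in the transition state. It expected the methyl on C8 and the cis aldehyde to add a mild cost as the carbons pyramidalise. For the overall change, the forecaster reasoned that trading two pi bonds for two sigma bonds and a ring should be strongly downhill. It expected the lost conjugation of the aryl group and of the aldehyde to trim that gain. The cis methyl and aldehyde on adjacent ring carbons should trim it too.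

Now we fix our terms. Unless something else is named, an energy here is an electronic energy at ωB97M-V/def2-TZVP on geometries from B3LYP-D3(BJ)/def2-SVP in the gas phase and a barrier is counted from the separated molecules. Our starting value is a barrier of 9.9 kcal/mol at ωB97M-V/def2-TZVP//B3LYP-D3(BJ)/def2-SVP in the gas phase, in electronic energy, above the separated molecules. The blind forecast of 12.0 kcal/mol for the barrier in electronic energy above the separated molecules at ωB97M-V/def2-TZVP//B3LYP-D3(BJ)/def2-SVP in the gas phase came out 2.1 kcal/mol too high.

Let us walk through the kinds of energy. With zero-point energy we write a barrier of 11.5 kcal/mol at ωB97M-V/def2-TZVP//B3LYP-D3(BJ)/def2-SVP in the gas phase, in electronic energy with zero-point energy, above the separated molecules. Enthalpy gives a barrier of 10.8 kcal/mol at ωB97M-V/def2-TZVP//B3LYP-D3(BJ)/def2-SVP in the gas phase, in enthalpy, above the separated molecules. Free energy brings us to a barrier of 24.2 kcal/mol at ωB97M-V/def2-TZVP//B3LYP-D3(BJ)/def2-SVP in the gas phase, in free energy (harmonic, 1 atm), above the separated molecules. The treatment of low modes after Grimme gives each vibration an entropy between that of a harmonic oscillator and that of a free rotor, the softer vibrations lying closer to the rotor, while zero-point energy and enthalpy stay harmonic. With that treatment we reach a barrier of 25.4 kcal/mol at ωB97M-V/def2-TZVP//B3LYP-D3(BJ)/def2-SVP in the gas phase, in free energy (low modes after Grimme, 1 atm), above the separated molecules. A change of standard state then gives a barrier of 22.3 kcal/mol at ωB97M-V/def2-TZVP//B3LYP-D3(BJ)/def2-SVP in the gas phase, in free energy (harmonic, 1 M), above the separated molecules. The same change with the Grimme treatment gives a barrier of 23.5 kcal/mol at ωB97M-V/def2-TZVP//B3LYP-D3(BJ)/def2-SVP in the gas phase, in free energy (low modes after Grimme, 1 M), above the separated molecules.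

Next we move the zero to the complex of the two partners. The saddle point now stands at a barrier of 16.4 kcal/mol at ωB97M-V/def2-TZVP//B3LYP-D3(BJ)/def2-SVP in the gas phase, in electronic energy, above the complex of the two partners. From that same complex the calculation also has a barrier of 18.6 kcal/mol at ωB97M-V/def2-TZVP//B3LYP-D3(BJ)/def2-SVP in the gas phase, in free energy (low modes after Grimme, 1 M), above the complex of the two partners. As for the distance between the two zeros, counted from the complex of the two partners the barrier in electronic energy at B3LYP-D3(BJ)/def2-SVP in the gas phase is 7.9 kcal/mol higher than counted from the separated molecules. The depth of the complex is no sharp number here: in a double-zeta basis close partners borrow each other's basis functions, and that lowers both the complex and the transition state by a few kcal/mol against the separated molecules.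

Where does the step lead? The path spans a -15.8 kcal/mol reaction energy at B3LYP-D3(BJ)/def2-SVP in the gas phase, in electronic energy, between the minima at the two ends of the path. The same path also carries a -25.9 kcal/mol reaction energy at ωB97M-V/def2-TZVP//B3LYP-D3(BJ)/def2-SVP in the gas phase, in electronic energy, between the minima at the two ends of the path. The calculation adds a -33.4 kcal/mol reaction energy at ωB97M-V/def2-TZVP//B3LYP-D3(BJ)/def2-SVP in the gas phase, in electronic energy, between the separate, relaxed molecules of the two sides. The blind forecast of -37.0 kcal/mol for the reaction energy in electronic energy between the separate, relaxed molecules of the two sides at ωB97M-V/def2-TZVP//B3LYP-D3(BJ)/def2-SVP in the gas phase came out 3.6 kcal/mol too low.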